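I start with the drawing: `CC[C:2]#[N+:5][CH2-:6].COC(=O)C[C:1](C)=[CH2:7]>>CC[C:2]1=[N:5][CH2:6][CH2:7][C@@:1]1(C)CC(=O)OC`. I read the left side partner by partner. In one partner an ethyl group sits on C2. A triple bond joins C2 to N5, and N5 bears the formal plus charge. N5 is also bonded to C6, a methylene end with the formal minus charge. In the other partner a double bond joins C1 and C7. C7 is a bare methylene end. C1 carries a methyl group and a methylene that leads on to the ester group.

Now the right side. The ethyl group still sits on C2. The formal charges are gone. The product as drawn holds a five-membered ring. Going round it I meet C1, C2, N5, C6 and C7. Two bonds form: C2-C1 and C6-C7. C1-C7 drops to a single bond. A double bond now joins C2 and N5. C1 now has four carbon neighbours: the methyl carbon, the methylene of the ester arm, C2 and C7.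

The step drawn here, read from left to right, is a 1,3-dipolar cycloaddition of a nitrile ylide to an alkene.

What I must find out is how high the climb is and where its top stands. I fix my terms now. The convention is this: unless the sentence names something else, read every energy as electronic energy at B3LYP-D3(BJ)/def2-SVP in the gas phase and every barrier as measured from the complex of the two partners. Also, by bond order is meant the Wiberg bond order in the IAO basis, by charge the IAO charge.

I take the path from the reactant end. My eyes go to two pairs of atoms: C2 with C1, and C6 with C7. 26% into the stretch of the path in which the bonds change, the electronic energy at B3LYP-D3(BJ)/def2-SVP in the gas phase stands at 8.2 kcal/mol above the complex of the two partners; C2-C1 is 2.54 Å long (bond order 0.13), C6-C7 is 2.67 Å long (0.14).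

How high is the pass above the complex? The calculation finds a barrier of 9.2 kcal/mol at B3LYP-D3(BJ)/def2-SVP in the gas phase, in electronic energy, above the complex of the two partners. Right beside it stands a barrier of 11.4 kcal/mol at ωB97M-V/def2-TZVP//B3LYP-D3(BJ)/def2-SVP in the gas phase, in electronic energy, above the complex of the two partners.

Where does the transition state lie? The transition state lies at 38% of the stretch of the path in which the bonds change.

What lengths and bond orders do C2-C1 and C6-C7 have at that place? 38% into the stretch of the path in which the bonds change, the electronic energy at B3LYP-D3(BJ)/def2-SVP in the gas phase stands at 9.2 kcal/mol above the complex of the two partners; C2-C1 is 2.42 Å long (bond order 0.22), C6-C7 is 2.50 Å long (0.25).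

How far have the two forming bonds moved in bond order there? At the transition state the two forming bonds stand, on average, at 24% of their change in bond order; under 40% counts as early and over 60% as late, so it is early; the per cent of the stretch measures something else, the place on the way.

The path runs in one stage.

I turn to the other side of the pass. C2-C1 and C6-C7 are again the bonds to read. 97% into the stretch of the path in which the bonds change, the electronic energy at B3LYP-D3(BJ)/def2-SVP in the gas phase stands at 47.0 kcal/mol below the complex of the two partners; C2-C1 is 1.79 Å long (bond order 0.86), C6-C7 is 1.63 Å long (0.96).

At 97% of that stretch the path is not yet at its end: the energy there lies 17.0 kcal/mol above the minimum at the product end of the path. Over the whole path I get a reaction energy of -64.0 kcal/mol at B3LYP-D3(BJ)/def2-SVP in the gas phase, in electronic energy, between the minima at the two ends of the path. On the same geometries the more reliable ωB97M-V/def2-TZVP gives this step a reaction energy of -71.7 kcal/mol.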